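The forecaster pictured a diene at one end of the chain and an alkene at the other when it saw `COC[C:1](CCC/[CH:7]=[CH:4]/[CH:6]=[CH2:9])=[CH2:5]>>COC[C@:1]12CCC[C@@H:7]1[CH:4]=[CH:6][CH2:9][CH2:5]2`. The step drawn here, read from left to right, is an intramolecular Diels-Alder reaction. The conjugated unit runs through C7, C4, C6 and C9, with C9 as a methylene end. The other alkene joins C1 to the methylene carbon C5, and C1 also carries a methoxymethyl group. Three methylene groups link C1 to C7. Two bonds form: C9-C5 forms between the two methylene ends, and C7-C1 forms between the carbons that carry the tether. C6-C4 rises to a double bond. C9-C6 drops to a single bond, C4-C7 drops to a single bond and C5-C1 drops to a single bond. The product holds a six-membered ring fused to a five-membered ring, and the ring-fusion carbon bearing the methoxymethyl group is quaternary. The path treated here is the trans one, with the ring fusion trans at the saddle point.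

The forecaster judged the alkene at C1 unactivated, since the methoxymethyl group seemed to it only weakly inductive and unconjugated. The forecaster reasoned that the barrier would get no electronic help. The forecaster reasoned that building a quaternary centre at C1 would add cost at the transition state. The forecaster thought that a three-atom tether would have to reach around the diene end in the trans mode. From these points one would expect a barrier somewhat above that of a parent diene with a simple alkene, and the trans mode was expected to add to it. The forecaster expected the two new bonds to differ in length at the transition state. It expected C9-C5 to be the shorter one, since it joined two unsubstituted methylene ends. It expected C7-C1 to be the longer one, since it joined a substituted diene carbon to a doubly substituted alkene carbon and since the trans geometry would stretch it. The forecaster concluded that bond formation would stand at a typical midpoint, so that the transition state would be central.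

The height of the climb comes next, and what follows is electronic energy at ωB97M-V/def2-TZVP on geometries from B3LYP-D3(BJ)/def2-SVP in the gas phase, with each barrier counted from the minimum at the reactant end of the path, wherever nothing else is named. Level after level on the same structures (the saddle point and the minima on both sides, from B3LYP-D3(BJ)/def2-SVP), the barrier in electronic energy above the minimum at the reactant end of the path in the gas phase reads 21.7 kcal/mol at B3LYP-D3(BJ)/def2-SVP, 25.2 kcal/mol at M06-2X/def2-TZVP, 27.0 kcal/mol at ωB97X-D/6-311+G(d,p), 25.6 kcal/mol at ωB97X-D/def2-SVP and 25.7 kcal/mol at ωB97M-V/def2-TZVP. The blind forecast of 27.0 kcal/mol for the barrier in electronic energy above the minimum at the reactant end of the path at ωB97M-V/def2-TZVP//B3LYP-D3(BJ)/def2-SVP in the gas phase proved 1.3 kcal/mol too high, which counts as a hit. For the whole step, the calculation reports a reaction energy of -32.6 kcal/mol in electronic energy between the minima at the two ends of the path at ωB97M-V/def2-TZVP//B3LYP-D3(BJ)/def2-SVP in the gas phase. The barrier, counted from the reactant at its lowest located minimum, moves by 0.1 kcal/mol on the way from the gas phase into the SMD (solvation model based on density) continuum model of acetonitrile, at B3LYP-D3(BJ)/def2-SVP, in electronic energy: the two values count as about the same.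

The saddle point has a single imaginary frequency of 486i cm-1, and the path runs in one stage. Of the stretching of the two forming bonds in the imaginary mode, C9-C5 makes up 61%. The optimised structure has C9-C5 measuring 2.24 Å at the transition state. On that distance, the forecast of 2.15 Å for C9-C5 proved 0.09 Å too short, which counts as a hit. The other new bond appears as C7-C1 measuring 2.22 Å. The forecast of 2.35 Å for C7-C1 proved 0.13 Å too long, which counts as a hit. C9-C5 at the transition state, 2.24 Å, and C7-C1, 2.22 Å, are about the same. The path ends with C9-C5 measuring 1.55 Å at the product end of the path and C7-C1 measuring 1.55 Å.

One question remains: where the saddle point stands along the path. The bond orders are of Wiberg's kind, in the IAO basis and the charges are IAO charges, at B3LYP-D3(BJ)/def2-SVP. The forming bonds show C9-C5 with a bond order of 0.39 at the transition state and C7-C1 with a bond order of 0.34. The conjugated unit has C6-C4 with a bond order of 1.38, C9-C6 with a bond order of 1.51 and C4-C7 with a bond order of 1.47. The remaining alkene has C5-C1 with a bond order of 1.48. C9-C5 has covered 39% of the way to its product bond order, and C7-C1 has covered 35% of the way to its product bond order. At the transition state, C9-C5 and C7-C1 are about equally far along. The two forming bonds have made 37% of their change in bond order on average at the transition state. The blind forecast that the transition state would be central does not hold: this is an early transition state.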